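In both alkenes, `C[C:6](C)=[CH:7]C=O` and `CC(=O)O[CH:7]=[C:6](C)C`, C6 carries two methyl groups and C7 carries a hydrogen and the group that varies: formyl in one member, acetoxy in the other. The partner in both reactions is nitrous oxide, `[N-:9]=[N+:1]=[O:8]`, whose end atoms are N9 and O8. O8-C6 forms at one end of the alkene and N9-C7 forms at the other. C6-C7 drops to a single bond, O8-N1 drops to a single bond, and a five-membered ring closes. The group that varies stands directly on C7, an atom that gains a bond, and one atom away from C6.

From the structures one would expect the formyl group to pull down the empty orbital of the alkene and to place its large coefficient on C6, where the oxygen end of the dipole should attack. A formyl group on C7 should also give a well-polarised saddle point with some enolate character at C7. The acetoxy group was expected to donate only weakly, and its donation should put the larger filled-orbital coefficient on C6, which would be an imperfect match. The forecaster concluded that the formyl member would have the lower barrier, and it guessed a definite gap.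

The level is ωB97M-V/def2-TZVP//B3LYP-D3(BJ)/def2-SVP in the gas phase and the energies are given in electronic energy, unless something else is named; a barrier is counted from the separated molecules. The blind forecast that the formyl member would have the lower barrier holds: the barrier in electronic energy above the separated molecules at ωB97M-V/def2-TZVP//B3LYP-D3(BJ)/def2-SVP in the gas phase for the formyl member, 28.4 kcal/mol, is lower than that for the acetoxy member, 30.0 kcal/mol. On the size, the blind forecast of 3.0 kcal/mol for the gap by which the formyl member would lie below the other, both barriers taken in electronic energy above the separated molecules at ωB97M-V/def2-TZVP//B3LYP-D3(BJ)/def2-SVP in the gas phase, came out 1.4 kcal/mol too large, which counts as a hit.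

Read from one member to the other, the barrier in electronic energy above the separated molecules at ωB97M-V/def2-TZVP//B3LYP-D3(BJ)/def2-SVP in the gas phase of the acetoxy member lies 1.6 kcal/mol above that of the formyl member. For comparison, the barrier in electronic energy above the separated molecules at B3LYP-D3(BJ)/def2-SVP in the gas phase for the formyl member, 24.4 kcal/mol, and that for the acetoxy member, 24.8 kcal/mol, are about the same.

What do the two transition states look like? By bond order is meant the Wiberg bond order in the IAO basis, at B3LYP-D3(BJ)/def2-SVP. The optimised structures have lengths of 2.01 Å for O8-C6 and 2.04 Å for N9-C7 at the transition state of the formyl member and lengths of 2.12 Å for O8-C6 and 2.02 Å for N9-C7 at the transition state of the acetoxy member. The varied group stands on C7. The next bond to ask about is N9-C7. On that bond, the two members are about the same in the N9-C7 distance and the share of its change in bond order that N9-C7 has made, all at the transition state. The other new bond closes at C6, the carbon with the two methyl groups. There, O8-C6 at the transition state of the acetoxy member, 2.12 Å, is longer than that bond at the transition state of the formyl member, 2.01 Å. Measured by bond order, the share of its change in bond order that O8-C6 has made at the transition state of the formyl member, 41%, is larger than that at the transition state of the acetoxy member, 34%.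

The step ends in the rings `CC1(C)ON=N[C@H]1C=O` and `CC(=O)O[C@@H]1N=NOC1(C)C`. For these ends of the step, the reaction energy in electronic energy between the separate, relaxed molecules of the two sides at ωB97M-V/def2-TZVP//B3LYP-D3(BJ)/def2-SVP in the gas phase for the formyl member, -8.9 kcal/mol, is higher than that for the acetoxy member, -14.2 kcal/mol.

Does the O8-C6 distance at the transition state go along with the barrier here?

In this pair the lower barrier in electronic energy above the separated molecules at ωB97M-V/def2-TZVP//B3LYP-D3(BJ)/def2-SVP in the gas phase goes with the shorter O8-C6 distance at the transition state.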